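Begin at the reactant end of the path, before any bond has started to change. You have two separate molecules in front of you, and the change runs like this: `COC(=O)[N-:9][N+:4](C)=[CH2:8].Cl[C:6]#[CH:7]>>COC(=O)[N:9]1[N:4](C)[CH2:8][CH:7]=[C:6]1Cl`. The step drawn here, read from left to right, is a 1,3-dipolar cycloaddition of an azomethine imine to an alkyne.

What is the first molecule? It is the azomethine imine `COC(=O)[N-:9][N+:4](C)=[CH2:8]`. Walk along its reacting atoms one at a time. C8 is a methylene end, carrying two hydrogens and joined by a double bond to N4. N4 carries a formal positive charge and a methyl group. A nitrogen-nitrogen bond links it to N9, which carries a formal negative charge and a methoxycarbonyl group. So you have an open chain of three reacting atoms, C8, N4 and N9, with a charge on each nitrogen.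

And the second molecule? It is the alkyne `Cl[C:6]#[CH:7]`. A triple bond joins C6 and C7. C6 bears a chlorine atom and C7 bears a hydrogen atom, so the two ends of the triple bond carry different groups.

Which atoms meet? Read the labels on the product side, `COC(=O)[N:9]1[N:4](C)[CH2:8][CH:7]=[C:6]1Cl`. C8 is now joined to C7, and N9 is now joined to C6. So C8-C7 forms, and N9-C6 forms. Look at what each new bond links: C8-C7 joins the methylene end to the carbon bearing hydrogen, and N9-C6 joins the nitrogen bearing the methoxycarbonyl group to the carbon bearing chlorine.

What becomes of the multiple bonds? C8-N4 drops to a single bond, and C7-C6 drops from a triple to a double bond. Two bonds form and none breaks, and the product is drawn with both formal charges gone.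

The product holds a ring of five atoms. Go round it and you pass N9, N4, C8, C7 and C6, then arrive back at N9. The nitrogen-nitrogen bond is now a ring bond. The chlorine atom remains on C6, the hydrogen atom remains on C7, the methyl group remains on N4, and the methoxycarbonyl group remains on N9.

A bond's progress is the share made of its change in Wiberg bond order from end to end of the path; the energies, electronic, in the gas phase, at B3LYP-D3(BJ)/def2-SVP, count from the complex of the two partners. The step has a barrier of 8.2 kcal/mol and a reaction energy of -64.0 kcal/mol. At the saddle point C8-C7 measures 2.29 Å (bond order 0.27) and N9-C6 measures 2.38 Å (bond order 0.20). At the saddle point the two forming bonds have come 23% of their way on the mean; its class, 57 steps computed alike, has a median of 24%, with eight of ten from 23% to 26%: this step lies at the lower edge of that span. Up to a reaction energy of -58.7 kcal/mol, their median, these steps make up the more downhill half, with saddle points at a median of 24%; the other half at 25%: in this class the two halves do not part clearly; this step is of the more downhill half. Three classes computed alike, in the order of their median reaction energies, each with that median and with the median of how far the bonds have come at its saddle points: this step's own class, 57 steps: -58.7 kcal/mol, 24%; 90 steps of the kind a Wolff rearrangement: -23.2 kcal/mol, 40%; 46 steps of the kind a 1,3-shift of a silyl group from nitrogen to oxygen: +9.2 kcal/mol, 51%. At the more reliable ωB97M-V/def2-TZVP the median reaction energy for the Wolff rearrangement would be about -33 kcal/mol in place of -23.2 kcal/mol.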